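First thought of the forecaster on seeing `CC(C)/[CH:9]=[S+:3]/[O-:8].C/[CH:1]=[CH:5]/c1ccco1>>CC(C)[C@@H:9]1[S:3][O:8][C@@H:5](c2ccco2)[C@@H:1]1C`: the alkene next to the furan ring should be electron rich. The step drawn here, read from left to right, is a 1,3-dipolar cycloaddition of a sulfine (a thiocarbonyl oxide) to an alkene. Partner A is `CC(C)/[CH:9]=[S+:3]/[O-:8]`, which bears S3, O8 and C9, and partner B is `C/[CH:1]=[CH:5]/c1ccco1`, which bears C1 and C5.

Reading the drawing for my own notes: partner A is a three-atom chain, C9 to S3 to O8, drawn with a plus on S3 and a minus on O8, and an isopropyl group hangs on C9. Partner B has a methyl group on C1 and the furan ring on C5. Two new bonds form, C9-C1 and O8-C5. The carbon-sulfur double bond C9-S3 drops to a single bond, and so does the alkene bond C1-C5. The result is `CC(C)[C@@H:9]1[S:3][O:8][C@@H:5](c2ccco2)[C@@H:1]1C`, a five-membered ring running C9, S3, O8, C5, C1 and back to C9, with S3 and O8 still joined to each other and the furan ring still intact on C5.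

The forecaster reasoned that the furan ring would donate into C5. It expected C1 to be the nucleophilic end of the alkene. It also expected C5 to be the carbon best able to carry positive charge. The forecaster judged C9 to be the electrophilic end of the dipole, with the isopropyl group only mildly donating. The forecaster inferred that C9-C1 would run ahead of O8-C5 because the furan ring should stabilise cationic character at C5. The forecaster concluded that this unevenness would keep the transition state on the early side. It expected a definite length for each forming bond, with O8-C5 clearly the longer of the two. The forecaster reasoned from the same polarised alkene to a single figure for the barrier above the complex of the two partners.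

On to the calculation, which has a saddle point on the endo path with the reacting atoms in a ring of five. Endo and exo go by the alkene's methyl group here, and not by its aryl group.

Take the carbon-carbon bond. The optimised structure has C9-C1 measuring 2.10 Å at the transition state. The forecast of 2.20 Å for C9-C1 was 0.10 Å too long, which counts as a hit.

Same question for the carbon-oxygen bond. At the saddle point the structure shows O8-C5 measuring 2.40 Å. The forecast of 2.55 Å for O8-C5 was 0.15 Å too long, which counts as a hit. For scale, the closed ring has C9-C1 measuring 1.55 Å at the product end of the path and O8-C5 measuring 1.43 Å.

A note on bookkeeping before going on: by bond order is meant the Wiberg bond order in the IAO basis, by charge the IAO charge, at B3LYP-D3(BJ)/def2-SVP. The two new bonds come in with a C9-C1 bond order of 0.46 at the transition state and an O8-C5 bond order of 0.22. Around the rest of the ring the saddle point carries a C9-S3 bond order of 1.25, a C1-C5 bond order of 1.41 and an S3-O8 bond order of 1.16. In terms of progress, C9-C1 has covered 46% of the way to its product bond order, and O8-C5 has covered 23% of the way to its product bond order. On average the two forming bonds stand at 35% of their change in bond order. The blind forecast that the transition state would be early holds: the saddle point is early.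

Next, the electrons between the two molecules. Partner A has taken up 0.14 e of charge at the transition state, and partner B has given up 0.14 e of charge at the transition state. For the frontier orbitals, one pairing puts the HOMO of partner B at -5.6 eV at B3LYP-D3(BJ)/def2-SVP against the LUMO of partner A at -1.9 eV at B3LYP-D3(BJ)/def2-SVP. The other pairing puts the HOMO of partner A at -6.7 eV at B3LYP-D3(BJ)/def2-SVP against the LUMO of partner B at -0.7 eV at B3LYP-D3(BJ)/def2-SVP. Side by side, the gap from the HOMO of partner B to the LUMO of partner A at B3LYP-D3(BJ)/def2-SVP, 3.7 eV, is smaller than the gap from the HOMO of partner A to the LUMO of partner B at B3LYP-D3(BJ)/def2-SVP, 6.0 eV.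

Now the energy. The level is M06-2X/def2-TZVP//B3LYP-D3(BJ)/def2-SVP in the gas phase and the energies are given in free energy (harmonic, 1 M), unless something else is named; a barrier is counted from the complex of the two partners. Reshaping the two molecules has its price: the electronic distortion energy of partner B at B3LYP-D3(BJ)/def2-SVP in the gas phase, 9.2 kcal/mol, is smaller than that of partner A, 15.1 kcal/mol. The partners meet with an electronic interaction energy of -18.0 kcal/mol between the two distorted partners at the transition state at B3LYP-D3(BJ)/def2-SVP in the gas phase. Across the whole step the calculation has a reaction energy in free energy (harmonic, 1 M) between the minima at the two ends of the path at M06-2X/def2-TZVP//B3LYP-D3(BJ)/def2-SVP in the gas phase that comes to -15.9 kcal/mol.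

Last item in these notes, the barrier itself: on the geometries optimised at B3LYP-D3(BJ)/def2-SVP, the saddle point's and those of the minima on both sides, the barrier in free energy (harmonic, 1 M) above the complex of the two partners in the gas phase comes to 19.5 kcal/mol at B3LYP-D3(BJ)/def2-SVP, 22.5 kcal/mol at B3LYP/6-31G(d), 23.2 kcal/mol at M06-2X/6-31G(d), 18.8 kcal/mol at PBE0-D3(BJ)/def2-SVP and 27.8 kcal/mol at M06-2X/def2-TZVP. The blind forecast of 19.0 kcal/mol for the barrier in free energy (harmonic, 1 M) above the complex of the two partners at M06-2X/def2-TZVP//B3LYP-D3(BJ)/def2-SVP in the gas phase was 8.8 kcal/mol too low.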